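In the reactant `CC[C:8](=[O:5])/[C:3](F)=[C:9](/C)[O:6][Si:7](C)(C)C`, the silicon atom Si7 carries three methyl groups and is bonded to O6. O6 is bonded to C9, which also bears a methyl group. C9 is doubly bonded to C3, the carbon that bears the fluorine, and C3 is joined to C8, which carries an ethyl group and the carbonyl oxygen O5. The reactant pairs an ethyl ketone with a methyl-substituted silyl enol ether, and the product `CC/[C:8]([O:5][Si:7](C)(C)C)=[C:3](\F)[C:9](C)=[O:6]` pairs a methyl ketone with an ethyl-substituted one. In this step O5-Si7 forms and O6-Si7 breaks. C9-O6 rises to a double bond and O5-C8 drops to a single bond; C8-C3 rises to a double bond and C3-C9 drops to a single bond.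

The forecaster pictured silicon swinging from O6 to O5 through a cyclic transition state with both oxygens bound to it at once. It reasoned that silicon would tolerate five-coordination, and it judged that the fluorine on C3 would nudge the barrier up slightly. The forecaster reasoned that alkyl substitution would stabilize a carbonyl and an enol ether by similar small amounts. It expected the product to lie marginally above the reactant because the ethyl group should stabilize the ketone a touch more than the enol ether.

Now to the energies: unless something else is named, an energy here is an electronic energy at ωB97M-V/def2-TZVP on geometries from B3LYP-D3(BJ)/def2-SVP in the gas phase, and a barrier is counted from the reactant at its lowest located minimum. The calculation finds a barrier in electronic energy above the reactant at its lowest located minimum at ωB97M-V/def2-TZVP//B3LYP-D3(BJ)/def2-SVP in the gas phase that comes to 13.0 kcal/mol. The blind forecast of 16.0 kcal/mol for the barrier in electronic energy above the reactant at its lowest located minimum at ωB97M-V/def2-TZVP//B3LYP-D3(BJ)/def2-SVP in the gas phase came out 3.0 kcal/mol too high.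

Now the other end of the step. The two sides are separated by a reaction energy of 0.3 kcal/mol in electronic energy between the separate, relaxed molecules of the two sides at ωB97M-V/def2-TZVP//B3LYP-D3(BJ)/def2-SVP in the gas phase. The blind forecast of 0.5 kcal/mol for the reaction energy in electronic energy between the separate, relaxed molecules of the two sides at ωB97M-V/def2-TZVP//B3LYP-D3(BJ)/def2-SVP in the gas phase came out 0.2 kcal/mol too high, which counts as a hit.

Next, the level of theory. Keeping the structures of the saddle point and of the minima on both sides as B3LYP-D3(BJ)/def2-SVP gave them, the barrier in electronic energy above the reactant at its lowest located minimum in the gas phase is 12.5 kcal/mol at B3LYP-D3(BJ)/def2-SVP, 13.4 kcal/mol at M06-2X/6-31G(d), 12.0 kcal/mol at PBE0-D3(BJ)/def2-TZVP, 14.4 kcal/mol at ωB97X-D/def2-TZVP and 13.0 kcal/mol at ωB97M-V/def2-TZVP. Going from B3LYP-D3(BJ)/def2-SVP to M06-2X/6-31G(d)//B3LYP-D3(BJ)/def2-SVP, in electronic energy in the gas phase, moves the barrier, counted from the reactant at its lowest located minimum, by 0.9 kcal/mol, which counts as about the same. Similarly, going from B3LYP-D3(BJ)/def2-SVP to PBE0-D3(BJ)/def2-TZVP//B3LYP-D3(BJ)/def2-SVP, in electronic energy in the gas phase, moves the barrier, counted from the reactant at its lowest located minimum, by 0.4 kcal/mol, which counts as about the same. Third, going from B3LYP-D3(BJ)/def2-SVP to ωB97X-D/def2-TZVP//B3LYP-D3(BJ)/def2-SVP, in electronic energy in the gas phase, raises the barrier, counted from the reactant at its lowest located minimum, by 1.9 kcal/mol.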